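What is on the page before any claim is made? The drawing is `C[C:2]1(C)[C:8](=O)[O:7][C@H:1]1c1ccccc1F>>C[C:2](C)=[C:8]=O.Fc1ccccc1[CH:1]=[O:7]`. C2 carries two methyl groups, C1 carries one hydrogen and a benzene ring with a fluorine in the ortho position, C8 is the carbonyl carbon of the lactone, and O7 is the ring oxygen linking C8 to C1. The reactant holds a four-membered ring. Which bonds have to change? C2-C1 breaks and O7-C8 breaks, while C2-C8 rises to a double bond and C1-O7 rises to a double bond.

As drawn, from left to right, this step is a [2+2] cycloreversion of a beta-lactone to a ketene and a carbonyl compound.

What could be said of the energy from this alone? The forecaster reasoned that opening the four-membered ring should drive the step and lower its barrier. It expected C1 to develop positive character supported by the aryl ring. It thought the ortho fluorine would change little. It argued that the two methyl groups should stabilise the forming ketene end. It reasoned that losing a carbon-oxygen bond and a carbon-carbon bond should weigh against the two new double-bond links. It concluded that the products should lie above the reactant and that one concerted, asynchronous passage should fix the barrier.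

What has to be known now is how high the saddle point stands, and in which kind of energy. The convention comes ahead of any figure: barriers are counted from the reactant at its lowest located minimum; unless something else is named they are given in electronic energy, in the gas phase, at ωB97M-V/def2-TZVP//B3LYP-D3(BJ)/def2-SVP. The saddle point of this step has a 61.3 kcal/mol barrier in electronic energy above the reactant at its lowest located minimum at ωB97M-V/def2-TZVP//B3LYP-D3(BJ)/def2-SVP in the gas phase. The blind forecast of 40.0 kcal/mol for the barrier in electronic energy above the reactant at its lowest located minimum at ωB97M-V/def2-TZVP//B3LYP-D3(BJ)/def2-SVP in the gas phase was 21.3 kcal/mol too low.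

That is the bare figure, and a sceptic asks what it leaves out. What do the zero-point vibrations do to it? Counted that way, the saddle point has a 58.1 kcal/mol barrier in electronic energy with zero-point energy above the reactant at its lowest located minimum at ωB97M-V/def2-TZVP//B3LYP-D3(BJ)/def2-SVP in the gas phase. And the heat content at finite temperature? The climb comes to a 58.6 kcal/mol barrier in enthalpy above the reactant at its lowest located minimum at ωB97M-V/def2-TZVP//B3LYP-D3(BJ)/def2-SVP in the gas phase.

The free energy of activation is the free energy of the saddle point minus that of the reactant, at a given temperature and standard state. Under the harmonic treatment of every mode, the step shows a 57.3 kcal/mol barrier in free energy (harmonic, 1 atm) above the reactant at its lowest located minimum at ωB97M-V/def2-TZVP//B3LYP-D3(BJ)/def2-SVP in the gas phase. Do the low modes change that answer? The treatment after Grimme brings a 57.5 kcal/mol barrier in free energy (low modes after Grimme, 1 atm) above the reactant at its lowest located minimum at ωB97M-V/def2-TZVP//B3LYP-D3(BJ)/def2-SVP in the gas phase. And the standard state? The harmonic treatment, taken at the molar state, brings a 57.3 kcal/mol barrier in free energy (harmonic, 1 M) above the reactant at its lowest located minimum at ωB97M-V/def2-TZVP//B3LYP-D3(BJ)/def2-SVP in the gas phase. The Grimme treatment, taken at the molar state, brings a 57.5 kcal/mol barrier in free energy (low modes after Grimme, 1 M) above the reactant at its lowest located minimum at ωB97M-V/def2-TZVP//B3LYP-D3(BJ)/def2-SVP in the gas phase.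

Where does the step lead, and which two end points are being compared?

The calculation has a reaction energy in electronic energy between the minima at the two ends of the path at B3LYP-D3(BJ)/def2-SVP in the gas phase that comes to 26.2 kcal/mol. The path shows a reaction energy in electronic energy between the minima at the two ends of the path at ωB97M-V/def2-TZVP//B3LYP-D3(BJ)/def2-SVP in the gas phase that comes to 31.2 kcal/mol. The step comes with a reaction energy in electronic energy between the separate, relaxed molecules of the two sides at ωB97M-V/def2-TZVP//B3LYP-D3(BJ)/def2-SVP in the gas phase that comes to 36.4 kcal/mol. The blind forecast of 10.0 kcal/mol for the reaction energy in electronic energy between the separate, relaxed molecules of the two sides at ωB97M-V/def2-TZVP//B3LYP-D3(BJ)/def2-SVP in the gas phase was 26.4 kcal/mol too low.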